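Which bonds have to be broken and which made when `C[C:2]1=[C:4](Oc2ccccc2)[C:5](=[O:1])[C:6](=[O:8])[O:3]1>>C[C:2]([C:4](Oc1ccccc1)=[C:5]=[O:1])=[O:3].[C-:6]#[O+:8]` is read from left to right?

Two bonds have to be broken, O3-C6 and C6-C5, and no bond forms between atoms that are unbonded on the left. The step drawn here, read from left to right, is a loss of carbon monoxide from a furan-2,3-dione to an alpha-oxoketene.

Take the left side to begin with. The reactant `C[C:2]1=[C:4](Oc2ccccc2)[C:5](=[O:1])[C:6](=[O:8])[O:3]1` is one molecule, built on a five-membered ring of four carbons and one oxygen, with two neighbouring carbonyl groups in that ring. In it, O3 links C2 to C6, O8 is the carbonyl oxygen on C6, O1 is the carbonyl oxygen on C5, and C2 and C4 share the ring's carbon-carbon double bond. C2 carries a methyl group, and C4 carries a phenoxy group through the phenoxy oxygen.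

The right side holds two molecules: the alpha-oxoketene `CC(=O)C(=C=O)Oc1ccccc1` and carbon monoxide, `[C-:6]#[O+:8]`, which consists of C6 and O8 alone.

Now follow the electrons' bookkeeping as drawn, one atom at a time. With O3-C6 gone, O3 is bonded to C2 alone, and O3-C2 rises to a double bond. C4-C2 drops to a single bond, which makes C2 the carbonyl carbon of an acetyl group on C4. With C6-C5 gone, C5-C4 rises to a double bond, and C4, C5 and O1 make up the ketene unit. C6-O8 rises to a triple bond, drawn with a formal negative charge on C6 and a formal positive charge on O8.

The two reaction energies told here are taken between the separate, relaxed molecules of the two sides, as the product side's energy less the reactant side's; the level is B3LYP-D3(BJ)/def2-SVP in the gas phase, for geometries and harmonic frequencies too; throughout this class one molecule becomes two. The electronic reaction energy of this step, 26.7 kcal/mol, becomes 22.5 kcal/mol with zero-point energy: the correction amounts to -4.2 kcal/mol. Every vibration keeps some energy even at absolute zero, its zero-point energy; two molecules made from one have fewer vibrations together than the one had. For the 8,144 computed steps of whatever class in which one molecule becomes two, the largest with 24 non-hydrogen atoms, around a median of -3.8 kcal/mol, four in five of the corrections lie from -5.0 kcal/mol to -2.4 kcal/mol; without a class to go by, the estimate is the electronic reaction energy less 3.8 kcal/mol, give or take 1.4 kcal/mol. Set apart as this class, 350 counted steps show a median correction of -4.3 kcal/mol, with -4.5 kcal/mol to -3.9 kcal/mol for four in five; the step told here stands inside that range. The finer rule puts the reaction energy with zero-point energy of a further step of the class at its electronic reaction energy less 4.3 kcal/mol, margin 0.4 kcal/mol (how far that range reaches from its median); it is the correction's spread that the margin measures: how accurate the reaction energy is at this level is another matter. The coarser rule, worked on this step, gives 22.9 kcal/mol where the calculation has 22.5 kcal/mol: 0.4 kcal/mol apart, inside the coarser rule's margin of 1.4 kcal/mol. By the class's median, 26.7 kcal/mol less 4.3 kcal/mol, the estimate for this step is 22.4 kcal/mol: a gap of 0.1 kcal/mol to the computed 22.5 kcal/mol, inside the class's margin of 0.4 kcal/mol; of the two the class's rule lands nearer. On the same geometries the more reliable ωB97M-V/def2-TZVP gives this step an electronic reaction energy of +19.4 kcal/mol.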